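`C[c:8]1[n:2][n:3][n:4](-c2cccc(C3CCC3)c2)[n:7]1`

Take the ring as drawn, class, and start with what hangs on it. The reactant is a tetrazole, a five-membered ring of four nitrogens and one carbon. That one carbon, C8, carries a methyl group. N4 carries an aryl group, a phenyl ring with a cyclobutyl group meta to the nitrogen. N7 stands between these two substituted atoms, bonded to both C8 and N4. On the other side of the ring lie N2 and N3, which carry no group at all. Now you can read the whole reaction: `C[c:8]1[n:2][n:3][n:4](-c2cccc(C3CCC3)c2)[n:7]1>>C[C:8]#[N+:7][N-:4]c1cccc(C2CCC2)c1.[N:2]#[N:3]`.

What leaves the ring? Look at the right-hand side and you find `[N:2]#[N:3]`, dinitrogen, and its two atoms are N2 and N3, the neighbours with no substituent. Which bonds must go to set that pair free? Exactly the two that tie it to the rest of the ring: C8-N2 breaks, and N4-N3 breaks. Nothing new forms between separate atoms here, so the step is a pure fragmentation, one ring giving two molecules.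

And what stays behind? You are left with an open chain of three atoms, C8, N7 and N4, with the methyl group on one end and the aryl group on the other. This is `C[C:8]#[N+:7][N-:4]c1cccc(C2CCC2)c1`, a nitrile imine. As drawn, it has a triple bond at C8-N7, a positive formal charge on N7 and a negative one on N4, whereas the reactant as drawn carries no formal charges. The bond N3-N2, a ring bond on the left, is the triple bond of dinitrogen on the right. The methyl group, the phenyl ring and the cyclobutyl ring stand outside all of these changes.

How high is the pass between the ring and these two fragments? Each number in a solvent rests on single points at the gas-phase geometries, in electronic energy at B3LYP-D3(BJ)/def2-SVP, and is set against the gas phase; the barrier is counted from the minimum at the reactant end of the path; up to 0.5 kcal/mol counts as about the same. For this cleavage of the ring the calculation finds a barrier of 39.7 kcal/mol in the gas phase. For acetonitrile, the conductor-like model raises the barrier by 0.9 kcal/mol; SMD raises it by 1.6 kcal/mol. For toluene, the conductor-like model raises the barrier by 0.6 kcal/mol; SMD raises it by 1.3 kcal/mol. Between the two solvents in the conductor-like model the barrier differs by 0.3 kcal/mol, which counts as about the same. Charges are IAO charges. The labelled atoms are the ring atoms C8, N2, N3, N4 and N7 as drawn, and the bonds that change at them are C8-N2 and N4-N3, which break, and C8-N7 and N3-N2, which end as the triple bonds of the products. At the transition state the labelled atoms bear 0.50 e less charge, signs aside, than at the reactant end of the path. Of every 100 steps computed alike whose labelled atoms bear over 0.10 e less charge, signs aside, at the transition state, acetonitrile in the conductor-like model lowers the barrier in 31, leaves it about the same in 35 and raises it in 34: this step is one of the 34 with the higher barrier; in SMD acetonitrile raises this step's barrier.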